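The forecaster could see the two drawn structures, the two bonds that change, and the method that would be used. It could see no energy, no distance and no charge from the calculation. The starting material is `C#C[CH2:9][C:2]#[N:5]`, a cyano group and an ethynyl group joined through one methylene carbon, C9. The product is `[C-]#[N+]CC#C`, where the same methylene carbon is attached to the nitrogen end of the two-atom unit and the terminal carbon is drawn with a formal negative charge next to a formally positive nitrogen. With labels the change reads `C#C[CH2:9][C:2]#[N:5]>>C#C[CH2:9][N+:5]#[C-:2]`. C9-C2 breaks and C9-N5 forms. C9, C2 and N5 make up a ring of three atoms at the transition state.

The forecaster pictured C9 bridging the cyano group and partly bonded to both C2 and N5. It reasoned that a primary carbon should be a poor migrating group for such a bridged arrangement, so the barrier would be high. The forecaster thought the neighbouring alkyne could give only weak help to positive character developing at C9, and it expected that help to trim the barrier slightly. For the geometry, the forecaster expected both partial bonds to be long. It guessed that the breaking bond would be a little shorter than the forming one, since the carbon end of the cyano group was thought to be the better partner for a migrating carbon. The forecaster argued that the short triple bond should keep C2 and N5 close to each other. On the position of the saddle point along the path, the guess was central.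

Now to what the calculation gives, geometry to begin with. The starting nitrile has C9-C2 at 1.47 Å at the reactant end of the path, and the isonitrile has C9-N5 at 1.42 Å at the product end of the path. At the saddle point the calculation gives 1.87 Å for C9-N5 and 1.83 Å for C9-C2 at the transition state. To judge how much bonding remains, a convention is needed: bond orders are Wiberg bond orders in the IAO basis and charges are IAO charges, at B3LYP-D3(BJ)/def2-SVP. The calculation gives C9-C2 with a bond order of 0.52 at the transition state and C9-N5 with a bond order of 0.44. As a single figure for the position, on average the two forming and breaking bonds stand at 47% of their change in bond order. As for the course of the shift, along the path the bonds change in one stage. The charges speak to the migrating carbon: the calculation gives a charge of -0.28 e on C9 at the reactant end of the path and a charge of -0.15 e on C9 at the transition state.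

The remaining question is how high the climb is. A word on conventions: what follows is electronic energy at ωB97M-V/def2-TZVP on geometries from B3LYP-D3(BJ)/def2-SVP in the gas phase wherever nothing else is named, with each barrier counted from the minimum at the reactant end of the path. The calculation gives a barrier of 58.4 kcal/mol in electronic energy above the minimum at the reactant end of the path at ωB97M-V/def2-TZVP//B3LYP-D3(BJ)/def2-SVP in the gas phase. For the whole change from nitrile to isonitrile it gives a reaction energy of 21.4 kcal/mol in electronic energy between the minima at the two ends of the path at ωB97M-V/def2-TZVP//B3LYP-D3(BJ)/def2-SVP in the gas phase.

Then the guesses, one at a time. On the forming bond, the blind forecast of 1.90 Å for C9-N5 at the transition state came out 0.03 Å too long, which counts as a hit. On the breaking bond, the forecast of 1.85 Å for C9-C2 came out 0.02 Å too long, which counts as a hit. On where the saddle point lies, the blind forecast that the transition state would be central holds: the saddle point is central. On the height of the climb, the blind forecast of 45.0 kcal/mol for the barrier in electronic energy above the minimum at the reactant end of the path at ωB97M-V/def2-TZVP//B3LYP-D3(BJ)/def2-SVP in the gas phase came out 13.4 kcal/mol too low.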